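Question: in `CC(C)[C:8]1=[CH:1][CH2:5][N:3]=[N:9][C@H:2]1C>>CC(C)/[C:8]([CH:1]=[CH2:5])=[CH:2]/C.[N:3]#[N:9]`, which bonds change between the labelled atoms, and what barrier does the calculation give for the step?

The reactant `CC(C)[C:8]1=[CH:1][CH2:5][N:3]=[N:9][C@H:2]1C` is a six-membered ring in which an isopropyl group sits on C8, a methyl group and one hydrogen on C2, two hydrogens on C5 and one hydrogen on C1. C8 and C1 are joined by the ring's carbon-carbon double bond, and N3 and N9 by a nitrogen-nitrogen double bond. As drawn, from left to right, this step is a retro-Diels-Alder loss of dinitrogen from a 3,6-dihydropyridazine to a diene.

Two carbon-nitrogen bonds break: C5-N3 and C2-N9. N3 and N9 leave the ring as dinitrogen, `[N:3]#[N:9]`, and N9-N3 rises to a triple bond. In the carbon chain that remains, C1-C8 drops to a single bond, C5-C1 rises to a double bond, and C8-C2 rises to a double bond. C5 is now the methylene end of the diene `[CH2:5]=[CH:1]/[C:8](=[CH:2]\C)C(C)C`, and C2 is its other end. C2 is a stereocentre in the reactant and an alkene carbon in the diene, where the drawing places its methyl group trans to the isopropyl group across C8-C2.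

Nothing was optimised in a solvent model: the gas-phase geometries are kept, and the energy in such a model is computed on them as they are; the barriers told here are electronic energies, all at B3LYP-D3(BJ)/def2-SVP; each barrier stands above the reactant at its lowest located minimum. For this step the calculation gives a barrier of 13.1 kcal/mol in the gas phase and of 14.4 kcal/mol in a conductor-like polarizable continuum model of toluene: a change of +1.3 kcal/mol. Taking the 345 counted steps of the class together, the same change of medium shifts the barrier by +1.0 kcal/mol in the median, and by +0.5 kcal/mol to +1.2 kcal/mol in eight of ten; this step belongs to those counted and lies above that span. For a further step that belongs to this class, add 1.0 kcal/mol to the value in the gas phase, and the result estimates that step's barrier in the conductor-like model of toluene, plus or minus 0.5 kcal/mol (so far does the span reach from its median); the margin takes up the spread of the shift: how near a continuum model comes to a real solvent is another matter. This step's barrier by the rule is 13.1 kcal/mol plus 1.0 kcal/mol, which is 14.1 kcal/mol; the calculation in the conductor-like model of toluene gives 14.4 kcal/mol; the two lie 0.3 kcal/mol apart, inside the margin; with nothing added the gap would be 1.3 kcal/mol; the margin goes by the span's longer side, so a step past the end that lies nearer the median may still be inside it.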